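In `C1COC([N+:4]([BH3-:6])=[CH2:3])O1` the nitrogen N4 bears a positive charge and has three neighbours. One is boron B6, which bears a negative charge and three hydrogens, H6 among them. Another is the methylene end C3, joined to N4 by a double bond. The third is a ring carbon flanked by two oxygens. That ring has five members.

The change as drawn is `C1COC([N+:4]([BH3-:6])=[CH2:3])O1>>C1COC([N:4]([BH2:6])[CH3:3])O1`. As drawn, from left to right, this step is a hydride shift from boron to carbon in the Lewis adduct of a borane and an imine. The step starts from the Lewis adduct of the borane and the imine, and the B-N bond stays; the saddle point and the path are computed here for that adduct alone, in the gas phase.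

The B6-H6 bond breaks, the H6-C3 bond forms, and C3-N4 drops to a single bond. How high is the saddle point between the two ends, and what becomes of that height when the kind of energy changes?

What follows is electronic energy at ωB97M-V/def2-TZVP on geometries from B3LYP-D3(BJ)/def2-SVP in the gas phase, with each barrier counted from the reactant at its lowest located minimum, wherever nothing else is named. The climb from `[BH3-][N+](=C)C1OCCO1` to the saddle point comes out as a barrier of 25.1 kcal/mol at ωB97M-V/def2-TZVP//B3LYP-D3(BJ)/def2-SVP in the gas phase, in electronic energy, above the reactant at its lowest located minimum.

What does zero-point energy do to that figure? The calculation has a barrier of 23.7 kcal/mol at ωB97M-V/def2-TZVP//B3LYP-D3(BJ)/def2-SVP in the gas phase, in electronic energy with zero-point energy, above the reactant at its lowest located minimum. On the energies of the geometry method, the barrier, counted from the reactant at its lowest located minimum, falls by 1.4 kcal/mol when electronic energy with zero-point energy takes the place of electronic energy at B3LYP-D3(BJ)/def2-SVP in the gas phase.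

What about enthalpy? The enthalpy of activation is the difference in heat content between the saddle point and the reactant, with the vibrational, rotational and translational energy of each included. For this saddle point the figure is a barrier of 23.6 kcal/mol at ωB97M-V/def2-TZVP//B3LYP-D3(BJ)/def2-SVP in the gas phase, in enthalpy, above the reactant at its lowest located minimum. On the geometry method's energies, the barrier, counted from the reactant at its lowest located minimum, falls by 1.5 kcal/mol when enthalpy takes the place of electronic energy at B3LYP-D3(BJ)/def2-SVP in the gas phase.

Where does free energy place the saddle point? The calculation arrives at a barrier of 23.7 kcal/mol at ωB97M-V/def2-TZVP//B3LYP-D3(BJ)/def2-SVP in the gas phase, in free energy (harmonic, 1 atm), above the reactant at its lowest located minimum.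

How does the treatment of the low modes enter? That treatment brings a barrier of 23.7 kcal/mol at ωB97M-V/def2-TZVP//B3LYP-D3(BJ)/def2-SVP in the gas phase, in free energy (low modes after Grimme, 1 atm), above the reactant at its lowest located minimum.

What remains is the standard state. The harmonic route yields a barrier of 23.7 kcal/mol at ωB97M-V/def2-TZVP//B3LYP-D3(BJ)/def2-SVP in the gas phase, in free energy (harmonic, 1 M), above the reactant at its lowest located minimum. The route with treated low modes yields a barrier of 23.7 kcal/mol at ωB97M-V/def2-TZVP//B3LYP-D3(BJ)/def2-SVP in the gas phase, in free energy (low modes after Grimme, 1 M), above the reactant at its lowest located minimum.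

Where does the step lead? It leads to `[BH2:6][N:4]([CH3:3])C1OCCO1`, in which C3 carries three hydrogens. The step has a reaction energy of -32.4 kcal/mol at ωB97M-V/def2-TZVP//B3LYP-D3(BJ)/def2-SVP in the gas phase, in electronic energy, between the minima at the two ends of the path. The path shows a reaction energy of -31.9 kcal/mol at B3LYP-D3(BJ)/def2-SVP in the gas phase, in electronic energy, between the minima at the two ends of the path.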